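`CC(=O)O[C:2](/[CH:1]=[N:9]/C)=[C:3](\C)[CH3:8]`

An acetoxy group sits on C2 of the azadiene `CC(=O)O[C:2](/[CH:1]=[N:9]/C)=[C:3](\C)[CH3:8]`, next to the imine carbon C1. A methyl group sits on the imine nitrogen N9. C3 carries two methyl groups, and one of them, C8, holds H8. Across the step stands the dienamine `CC(=O)O/[C:2](=[CH:1]/[NH:9]C)[C:3](C)=[CH2:8]`. One molecule stands on each side, and the two are isomers.

The step drawn here, read from left to right, is a [1,5] sigmatropic shift of hydrogen from a methyl group, cis to the imine carbon and facing the lone pair of nitrogen, to the nitrogen of a 1-azadiene, giving a dienamine.

Which bonds are new on the product side, and which are gone? H8-N9 is the new bond, and N9 is now an amine nitrogen. H8-C8 breaks, and C8 is left as a methylene end. These are the only two bonds to hydrogen that the drawing changes.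

What becomes of the double bonds between the heavy atoms? C1-N9 drops to a single bond, and C3-C2 drops to a single bond. C2-C1 rises to a double bond, and C8-C3 rises to a double bond.

Where do the groups stand on the new skeleton? The four carbons C8, C3, C2 and C1 now form an all-carbon diene chain. N9 is attached at the end of that chain, on C1, and the acetoxy group stands on an inner carbon of it, C2.

A reaction energy here is the product side's energy less the reactant side's, taken between the reactant and the product, each at its lowest located minimum; geometries, harmonic frequencies and energies are all computed at B3LYP-D3(BJ)/def2-SVP in the gas phase; the class is one in which one molecule becomes another. This step has an electronic reaction energy of 5.0 kcal/mol; with zero-point energy it stands at 6.0 kcal/mol: a correction of +1.0 kcal/mol.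

Every vibration keeps some energy even at absolute zero, its zero-point energy; no molecule is gained or lost here, so the correction reflects stiffer or softer vibrations, not more or fewer of them. Across all classes, over 14,077 computed steps in which one molecule becomes another (none larger than 26 non-hydrogen atoms), the median correction is 0.0 kcal/mol, four in five from -0.9 kcal/mol to +1.8 kcal/mol; for a step whose class is not counted, that gives: the electronic reaction energy as it stands, margin 1.8 kcal/mol.

Within the class, over 71 counted steps, the correction has its median at +0.9 kcal/mol; +0.8 kcal/mol to +1.2 kcal/mol holds four of five; this step's own correction lies inside that range. The class's rule gives a further step's reaction energy with zero-point energy as its electronic reaction energy plus 0.9 kcal/mol, give or take 0.3 kcal/mol, as far as that range reaches from the median; a margin here is on the correction alone, not on the reaction energy's own accuracy.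

This step by the coarser rule: 5.0 kcal/mol unchanged, against 6.0 kcal/mol from the calculation, a gap of 1.0 kcal/mol, inside that rule's margin of 1.8 kcal/mol. Worked with the class's median, 5.0 kcal/mol plus 0.9 kcal/mol comes to 5.9 kcal/mol, 0.1 kcal/mol from the computed 6.0 kcal/mol, inside the class's margin of 0.3 kcal/mol; of the two the class's rule lands nearer.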